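A: Start with the drawn structures: `N1(C)C[C@@H]([CH2:8]CC1=O)c1ccc(cc1)/C=C/c1ccccc1.c12c(C([N:1](C1=O)[O:9])=O)cccc2>>c1cc([C@@H]2[CH:8]CC(N(C2)C)=O)ccc1/C=C/c1ccccc1.c1ccc2C([N:1]([OH:9])C(=O)c2c1)=O`. The substrate is a six-membered lactam with a methyl group on its ring nitrogen. C8 is a ring methylene, and the ring carbon next to it bears an aryl ring. That aryl ring carries a styryl group in the para position. The phthalimide oxyl has its unpaired electron on O9, which is bonded to N1.

B: Which bonds change as drawn?

A: C8-H8 breaks and H8-O9 forms, leaving a carbon radical at C8 and a hydroxyl group on N1.

As drawn, the step is a hydrogen atom transfer to the phthalimide N-oxyl radical.

B: What would somebody reading only these structures expect?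

A: The forecaster had the structures, the bonds that change, the method and what was asked, but no number. The forecaster reasoned that the radical at C8 would get no help from the stilbene unit, the amide nitrogen or the carbonyl group. The forecaster judged the new oxygen-hydrogen bond to be weaker than the carbon-hydrogen bond lost.

B: What shape of transition state would follow from that?

A: A transfer that costs energy should have a late transition state. The forecaster expected H8 to sit somewhat closer to O9 than to C8. The forecaster expected the breaking bond to be stretched well beyond its normal length.

B: And the height of the barrier?

A: The forecaster reasoned that lost zero-point energy in the stretching mode would lower the electronic climb. The forecaster argued that tightening into an ordered transition state would give some of that back in free energy.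

B: Now the calculation, then.

A: Barriers count from the complex of both partners, as gas-phase free energy (Grimme's treatment of low modes, 298 K, 1 atm). OrbMol v2 (a neural network potential) yielded coordinates and energies. The potential approximates ωB97M-V with def2-TZVPD. The electronic energies were corrected by a small network trained on related steps at the potential's target DFT level.

B: Take the breaking bond, C8-H8.

A: The computed structures show a C8-H8 length of 1.09 Å at the path's reactant end and a C8-H8 distance of 1.35 Å in the transition structure. The forecast of 1.32 Å for C8-H8 lay 0.03 Å too short.

B: And the forming bond?

A: For this one the computation gives H8-O9 of length 0.98 Å in the path's last minimum and an H8-O9 distance of 1.18 Å in the transition structure. The guess of 1.20 Å for H8-O9 turned out 0.02 Å too long.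

B: Does the phthalimide oxyl show anything beyond the transferred hydrogen?

A: Its N1-O9 bond comes with an N1-O9 separation of 1.25 Å at the reactant end, an N1-O9 distance of 1.33 Å in the transition state and an N1-O9 distance of 1.36 Å at the path's end.

B: What does the whole step cost?

A: This step has an energy change of 17.8 kcal/mol from one end of the path to the other, where the products remain together as one complex.

B: How high is the climb to the transition state?

A: The transition state stands at a 23.6 kcal/mol barrier. The blind guess of 18.0 kcal/mol for the barrier was 5.6 kcal/mol too low. Only one starting arrangement and conformer of the partners was followed. Thermal terms were taken from the potential without the correction.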